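`CC(C)(C)/[CH:8]=[CH:3]/[CH2:7][Si:1](F)(F)F>>CC(C)(C)[C@H:8]([CH:3]=[CH2:7])[Si:1](F)(F)F`

`FC(F)(F)c1cccc(/[CH:8]=[CH:3]/[CH2:7][Si:1](F)(F)F)c1>>FC(F)(F)c1cccc([C@@H:8]([CH:3]=[CH2:7])[Si:1](F)(F)F)c1`

The two reactions drawn here belong to one class: read from left to right, each is a 1,3-silyl shift of an allylsilane.

The single change between the two structures is the group on C8. The tert-butyl member carries a tert-butyl group there. The 3-(trifluoromethyl)phenyl member carries a benzene ring, bound to C8 through one ring carbon, with a trifluoromethyl group meta to that link. This group sits directly on a reacting atom. The rest of the reactant is drawn alike in both members: an allylsilane in which Si1 bears three fluorines and is bound to the methylene carbon C7, C7 is bound to C3, and C3 is joined to C8 by a double bond drawn trans. C8 also bears one hydrogen.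

In both reactions the Si1-C8 bond forms and the Si1-C7 bond breaks. C7-C3 rises to a double bond, and C3-C8 drops to a single bond. The three fluorines stay on silicon, and the drawing shows no bond changing inside the tert-butyl group or the ring.

Each product is a branched allylsilane. Its C8 carries Si1, one hydrogen, the varied group and C3, four different partners, and is drawn with one configuration. C3 and C7 make up a terminal vinyl group, with C7 as its methylene end.

Two barriers that lie 1.0 kcal/mol or less apart count as too close to call; a barrier means, for both members, the height above the reactant at its lowest located minimum; the kind of energy and the level stay the same throughout: electronic energy, at B3LYP-D3(BJ)/def2-SVP; the geometries come from the gas phase for both media.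

In the gas phase the calculation gives 45.8 kcal/mol for the tert-butyl member and 47.1 kcal/mol for the 3-(trifluoromethyl)phenyl member; between the two lies a gap of 1.3 kcal/mol, the tert-butyl member being the lower.

In a conductor-like polarizable continuum model of toluene, the tert-butyl member has a barrier of 44.9 kcal/mol and the 3-(trifluoromethyl)phenyl member one of 46.2 kcal/mol: the tert-butyl member has the lower one, by 1.3 kcal/mol.

The tert-butyl member's barrier moves by -0.9 kcal/mol from the gas phase to the conductor-like model of toluene, the 3-(trifluoromethyl)phenyl member's by -0.9 kcal/mol; the gap, the 3-(trifluoromethyl)phenyl member's barrier less the tert-butyl member's, stays at +1.3 kcal/mol: no move, to the tenth.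

Taking the counted pairs of the class together, 245 pairs of 186 reactions, the median size of a barrier's move is 0.6 kcal/mol, that of a gap's move 0.2 kcal/mol; 0.5 kcal/mol or less holds for eight of ten gaps; where the gap is called in the gas phase, in 158 pairs, the order holds in the conductor-like model of toluene in 154, turns in none and is too close to call in 4; the count holds this pair too.

Should a further pair of this class come up, carry the gap over from the gas phase to the conductor-like model of toluene unchanged and allow 0.5 kcal/mol, which covers eight cases of ten; the barriers themselves move at least twice as far: 0.6 kcal/mol in the median against 0.2 kcal/mol; these numbers leave aside how near the continuum model comes to the truth.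

Here the gap moves by 0.0 kcal/mol and so lies within the 0.5 kcal/mol that eight of ten keep; and the order stands: the lower barrier is the tert-butyl member's in the gas phase and in the conductor-like model of toluene.

How often such an estimate holds was counted on some computed cases of the class; for further cases it may hold less often.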